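Two allyl ethers on a benzene ring: the acetamido member `[CH2:11]=[CH:6][CH2:13][O:7][c:2]1[cH:8][cH:10][cH:3][cH:4][c:5]1NC(C)=O` and the isopropyl member `[CH2:11]=[CH:6][CH2:13][O:7][c:2]1cc[cH:8][cH:10][c:5]1C(C)C`. In both, ring carbon C2 carries the ether oxygen O7, and the neighbouring ring carbon C5 carries the group that varies. The labelled step for the acetamido member is `CC(=O)N[c:5]1[c:2]([O:7][CH2:13][CH:6]=[CH2:11])[cH:8][cH:10][cH:3][cH:4]1>>CC(=O)N[C@:5]1([CH2:11][CH:6]=[CH2:13])[C:2](=[O:7])[CH:8]=[CH:10][CH:3]=[CH:4]1`. C5-C11 forms and O7-C13 breaks. As drawn, C2-O7 rises to a double bond, C13-C6 rises to a double bond and C6-C11 drops to a single bond. The isopropyl member uses the same labels for these atoms. So the one change sits directly on an atom that gains a bond, and C5 ends up quaternary, holding both the allyl chain and the varied group.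

The forecaster pictured the isopropyl group being pushed toward the incoming allyl fragment. It thought nothing in that group would help the transition state. The forecaster expected the acetamido nitrogen to donate into the ring at C5 and ease the new bond. The forecaster reasoned that the amide hydrogen would make a contact with O7, and that this contact would strengthen as O7 turned into a carbonyl oxygen. The forecaster judged that lost conjugation of the nitrogen with the ring would count against this, but that the loss would be only partial at the transition state. The forecaster expected the acetamido member to have the lower barrier, and it guessed a definite size for the gap.

Unless something else is named, barriers are counted from the reactant at its lowest located minimum and given in electronic energy, in the gas phase, at ωB97M-V/def2-TZVP//B3LYP-D3(BJ)/def2-SVP. The blind forecast that the acetamido member would have the lower barrier holds: the barrier in electronic energy above the reactant at its lowest located minimum at ωB97M-V/def2-TZVP//B3LYP-D3(BJ)/def2-SVP in the gas phase for the acetamido member, 41.5 kcal/mol, is lower than that for the isopropyl member, 45.0 kcal/mol. On the size of the gap, the blind forecast of 2.0 kcal/mol for the gap by which the acetamido member would lie below the other, both barriers taken in electronic energy above the reactant at its lowest located minimum at ωB97M-V/def2-TZVP//B3LYP-D3(BJ)/def2-SVP in the gas phase, came out 1.5 kcal/mol too small, which counts as a hit. Stated plainly for the pair, the barrier in electronic energy above the reactant at its lowest located minimum at ωB97M-V/def2-TZVP//B3LYP-D3(BJ)/def2-SVP in the gas phase of the isopropyl member lies 3.5 kcal/mol above that of the acetamido member.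

Now the saddle points. In each member, the six atoms of the ring where bonds form and break lie as a boat. Bond orders are Wiberg bond orders in the IAO basis, at B3LYP-D3(BJ)/def2-SVP. Start at the carbon that holds the varied group, with the forming bond C5-C11. There, the share of its change in bond order that C5-C11 has made at the transition state of the isopropyl member, 33%, is larger than that at the transition state of the acetamido member, 27%.

Then the breaking bond, O7-C13. The two members are about the same in the mean share of their change in bond order that the two forming and breaking bonds have made and the share of its change in bond order that O7-C13 has made, all at the transition state. Inside each member, at the transition state of the acetamido member, O7-C13 is further along than C5-C11, and at the transition state of the isopropyl member, O7-C13 is further along than C5-C11.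

How evenly do the two bonds move? Here the synchronicity at the transition state of the acetamido member, 0.50, is smaller than that at the transition state of the isopropyl member, 0.59. On the position along the path, the transition state is central in both members.

The step ends at the dienones `C=CC[C@]1(NC(C)=O)C=CC=CC1=O` and `C=CC[C@@]1(C(C)C)C=CC=CC1=O`, and the reaction energy in electronic energy between the reactant and the product, each at its lowest located minimum at ωB97M-V/def2-TZVP//B3LYP-D3(BJ)/def2-SVP in the gas phase for the acetamido member, 10.1 kcal/mol, and that for the isopropyl member, 9.6 kcal/mol, are about the same.

Back at the barriers for a closing look, the barrier in electronic energy above the reactant at its lowest located minimum at B3LYP-D3(BJ)/def2-SVP in the gas phase for the isopropyl member, 38.2 kcal/mol, is higher than that for the acetamido member, 33.4 kcal/mol.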